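`[CH2:4]=[CH:8][CH:1]=[CH2:5].FC[CH:2]=[O:6]>>FC[C@@H:2]1[CH2:4][CH:8]=[CH:1][CH2:5][O:6]1`

`C/[CH:5]=[CH:1]/[CH:8]=[CH2:4].FC[CH:2]=[O:6]>>C[C@H:5]1[CH:1]=[CH:8][CH2:4][C@@H:2](CF)[O:6]1`

The two reactions shown share their class: either one, taken from left to right as drawn, is a hetero-Diels-Alder reaction of a diene with a heterodienophile.

The hydrogen member and the methyl member have the same heterodienophile on the left-hand side: fluoroacetaldehyde, with a double bond between C2 and O6. The diene in each is a chain of four carbons, C4, C8, C1 and C5, with double bonds C4-C8 and C1-C5. The right-hand side of each reaction is one molecule, a six-membered ring of O6, C2, C4, C8, C1 and C5. It has two bonds that the left-hand side lacks, C4-C2 and C5-O6. C8-C1 rises to a double bond, and C4-C8, C1-C5 and C2-O6 each drop to a single bond. The one changed group stands on C5, an atom whose bonds change. In the hydrogen member that group is a hydrogen atom, on a methylene end on the left and on a ring methylene on the right. In the methyl member it is a methyl group, on the terminal diene carbon on the left and on the ring carbon next to O6 on the right.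

Two reaction energies within 1.0 kcal/mol of each other are too close to call; otherwise the more negative one is named as the lower; structures are not part of the comparison: reactants and products are those optimised at B3LYP-D3(BJ)/def2-SVP for both levels; right-hand side less left-hand side, taken between the separate, relaxed molecules of the two sides: that is either member's reaction energy; the reaction energies compared are electronic ones, for the gas phase.

Taken at B3LYP-D3(BJ)/def2-SVP, the reaction energy is -30.0 kcal/mol in the hydrogen member's case and -30.3 kcal/mol in the methyl member's: a difference of 0.3 kcal/mol, too close to call.

At ωB97M-V/def2-TZVP, -29.8 kcal/mol is computed as the reaction energy of the hydrogen member, -31.1 kcal/mol as that of the methyl member; the difference comes to 1.3 kcal/mol, and the lower value belongs to the methyl member.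

The difference, the methyl member's reaction energy less the hydrogen member's, is itself a reaction energy: that of a formal exchange, the methyl member's reaction run forwards and the hydrogen member's run backwards.

As the level changes, the hydrogen member's reaction energy shifts by +0.2 kcal/mol, the methyl member's by -0.8 kcal/mol; the difference reads -0.3 kcal/mol at B3LYP-D3(BJ)/def2-SVP and -1.3 kcal/mol at ωB97M-V/def2-TZVP and so changes by 1.0 kcal/mol.

The count for this class covers 1,499 pairs built from 1,358 reactions: one reaction energy shifts by 1.3 kcal/mol and a pair's difference by 0.5 kcal/mol (median sizes); in eight pairs out of ten the difference changes by 1.3 kcal/mol at most; a lower member can be named at B3LYP-D3(BJ)/def2-SVP in 1,075 pairs: at ωB97M-V/def2-TZVP the same member is lower in 960, the other in 2, and the call is too close in 113; this pair was itself counted for the class.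

Looking ahead to the next pair of this class, take the difference at ωB97M-V/def2-TZVP to be its value at B3LYP-D3(BJ)/def2-SVP: within 1.3 kcal/mol of that value eight times out of ten; of the 1,075 ranked pairs the ranking survives in 960; single reaction energies are shifted at least twice as much, 1.3 kcal/mol against 0.5 kcal/mol in the median; the counts compare one setting with the other and give no verdict on either level.

Carried over unchanged, this pair's difference would be off by 1.0 kcal/mol, within the 1.3 kcal/mol allowed; and a ranking is possible at ωB97M-V/def2-TZVP (the methyl member lower) but not at B3LYP-D3(BJ)/def2-SVP.

How often such an estimate holds was counted on some computed cases of the class; for further cases it may hold less often.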